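`COc1ccccc1[C:8]1([C:1](=[O:5])[N-:4][Cl:3])CC1`

The carbonyl carbon C1 is double-bonded to O5 and single-bonded to N4, the atom that carries the negative charge and the chlorine Cl3. The third neighbour of C1 is C8. C8 bears an aryl ring with a methoxy group next to the point of attachment, and it also belongs to a small carbocycle. That small ring has three members, all of them carbon. As drawn, the step reads `COc1ccccc1[C:8]1([C:1](=[O:5])[N-:4][Cl:3])CC1>>COc1ccccc1[C:8]1([N:4]=[C:1]=[O:5])CC1.[Cl-:3]`. As drawn, from left to right, this step is a Hofmann rearrangement of an N-haloamide anion to an isocyanate and a halide ion. A comparison of the two sides names the changes: C8-N4 forms, C8-C1 breaks, N4-Cl3 breaks, and C1-N4 rises to a double bond. So C8 moves from C1 to N4, and both of its rings stay as drawn.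

How high does the saddle point of this change stand? How many numbers can carry the name of its barrier? What happens to the figure when the kind of energy changes, when the level changes, and when the medium changes?

Any figure needs a convention first. Unless something else is named, barriers are counted from the reactant at its lowest located minimum and given in electronic energy, in a conductor-like polarizable continuum model of water, at ωB97M-V/def2-TZVP//B3LYP-D3(BJ)/ma-def2-SVP (with p functions on hydrogen); the geometries were optimised in that medium too. On that footing, the calculation finds a 23.8 kcal/mol barrier in electronic energy above the reactant at its lowest located minimum at ωB97M-V/def2-TZVP//B3LYP-D3(BJ)/ma-def2-SVP (with p functions on hydrogen) in a conductor-like polarizable continuum model of water. The structures now stay as they are, and only what is counted changes. Zero-point energy comes next, with a 22.0 kcal/mol barrier in electronic energy with zero-point energy above the reactant at its lowest located minimum at ωB97M-V/def2-TZVP//B3LYP-D3(BJ)/ma-def2-SVP (with p functions on hydrogen) in a conductor-like polarizable continuum model of water. Enthalpy brings a 22.3 kcal/mol barrier in enthalpy above the reactant at its lowest located minimum at ωB97M-V/def2-TZVP//B3LYP-D3(BJ)/ma-def2-SVP (with p functions on hydrogen) in a conductor-like polarizable continuum model of water. Free energy brings a 21.4 kcal/mol barrier in free energy (harmonic, 1 atm) above the reactant at its lowest located minimum at ωB97M-V/def2-TZVP//B3LYP-D3(BJ)/ma-def2-SVP (with p functions on hydrogen) in a conductor-like polarizable continuum model of water. The treatment of low modes after Grimme brings a 21.5 kcal/mol barrier in free energy (low modes after Grimme, 1 atm) above the reactant at its lowest located minimum at ωB97M-V/def2-TZVP//B3LYP-D3(BJ)/ma-def2-SVP (with p functions on hydrogen) in a conductor-like polarizable continuum model of water. The standard state of a dissolved species fixes the concentration or pressure to which its free energy refers. On the molar scale, the harmonic treatment gives a 21.4 kcal/mol barrier in free energy (harmonic, 1 M) above the reactant at its lowest located minimum at ωB97M-V/def2-TZVP//B3LYP-D3(BJ)/ma-def2-SVP (with p functions on hydrogen) in a conductor-like polarizable continuum model of water. The low-mode treatment on that scale gives a 21.5 kcal/mol barrier in free energy (low modes after Grimme, 1 M) above the reactant at its lowest located minimum at ωB97M-V/def2-TZVP//B3LYP-D3(BJ)/ma-def2-SVP (with p functions on hydrogen) in a conductor-like polarizable continuum model of water.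

The next question concerns the level of theory. Level after level on the same structures (the saddle point and the minima on both sides, from B3LYP-D3(BJ)/ma-def2-SVP (with p functions on hydrogen)), the barrier in electronic energy above the reactant at its lowest located minimum in a conductor-like polarizable continuum model of water reads 15.6 kcal/mol at B3LYP-D3(BJ)/ma-def2-SVP (with p functions on hydrogen), 17.5 kcal/mol at B3LYP-D3(BJ)/def2-TZVP, 21.5 kcal/mol at PBE0-D3(BJ)/def2-TZVP, 22.4 kcal/mol at ωB97X-D/def2-TZVP and 23.8 kcal/mol at ωB97M-V/def2-TZVP.

The medium is the last question. Going from the gas phase to a conductor-like polarizable continuum model of water at B3LYP-D3(BJ)/ma-def2-SVP (with p functions on hydrogen), both on the geometries optimised in a conductor-like polarizable continuum model of water, in electronic energy, lowers the barrier, counted from the reactant at its lowest located minimum, by 6.9 kcal/mol. Going from the gas phase to a conductor-like polarizable continuum model of acetonitrile at B3LYP-D3(BJ)/ma-def2-SVP (with p functions on hydrogen), both on the geometries optimised in a conductor-like polarizable continuum model of water, in electronic energy, lowers the barrier, counted from the reactant at its lowest located minimum, by 6.7 kcal/mol. Going from the gas phase to a conductor-like polarizable continuum model of dichloromethane at B3LYP-D3(BJ)/ma-def2-SVP (with p functions on hydrogen), both on the geometries optimised in a conductor-like polarizable continuum model of water, in electronic energy, lowers the barrier, counted from the reactant at its lowest located minimum, by 5.8 kcal/mol.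

The step has a reaction energy that comes to -40.3 kcal/mol in electronic energy between the minima at the two ends of the path at ωB97M-V/def2-TZVP//B3LYP-D3(BJ)/ma-def2-SVP (with p functions on hydrogen) in a conductor-like polarizable continuum model of water. The path has a reaction energy that comes to -47.7 kcal/mol in electronic energy between the minima at the two ends of the path at B3LYP-D3(BJ)/ma-def2-SVP (with p functions on hydrogen) in a conductor-like polarizable continuum model of water.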